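Picture what the forecaster had in front of it: the two drawn structures, the list of bonds that change, and the question. It had no geometry and no energy. You can put yourself in the same seat. The reactant is `CC(N)C[C:8](=O)[O:6][C-:5]=[NH2+:7]` and the product is `CC(N)C[C:8](=O)[C:5](=[O:6])[NH2:7]`.

What do the drawings tell you? In the reactant C5 carries a formal negative charge and sits between O6 and N7, which carries the formal positive charge. O6 is bonded to the acyl carbon C8. In the product C8 is bonded to C5, and O6 is the oxygen of the amide carbonyl group. So C5-C8 forms, C8-O6 breaks, and the acyl group moves from oxygen to carbon. The three reacting atoms C5, O6 and C8 make a ring of three atoms at the transition state.

How did the forecast go from there? The forecaster pictured the filled orbital on C5 swinging toward C8 while the link from C8 to O6 lengthens. The forecaster reasoned that the two reacting carbons are already neighbours of one oxygen, so that reaching the small ring should take little rearrangement. It reasoned that a reactant with separated charges should lie high in energy, and that a neutral product should make the step run strongly toward the product. The forecaster thought that the amino group would steady C5 as its lone pair is used up. Against all this the forecaster expected a price for bending C5 toward C8. On the geometry, the forecaster expected the two carbons to have come visibly closer at the saddle point. The bond to oxygen should, in the forecaster's view, be stretched only in part, and the transition state was expected to be central.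

Now the calculation. Is there an intermediate on the way? The calculation finds that the path runs in one stage. The saddle point carries a single imaginary frequency of 419i cm-1, and the calculation gives lengths of 1.79 Å for C5-C8 and 1.61 Å for C8-O6 at the transition state. For reference, the calculation gives a C8-O6 distance of 1.40 Å at the reactant end of the path, and a C5-C8 distance of 1.55 Å at the product end of the path.

How far have the bonds changed? A word on terms: by bond order is meant the Wiberg bond order in the IAO basis, by charge the IAO charge, at B3LYP-D3(BJ)/def2-SVP. The calculation gives a bond order of 0.49 for C5-C8 at the transition state and a bond order of 0.57 for C8-O6. In terms of progress, on average the two forming and breaking bonds stand at 49% of their change in bond order. The calculation also gives a synchronicity of 0.88 at the transition state.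

How high is the climb? The convention comes in here: the level is M06-2X/def2-TZVP//B3LYP-D3(BJ)/def2-SVP in the gas phase and the energies are given in electronic energy, unless something else is named; a barrier is counted from the minimum at the reactant end of the path. The calculation gives a 21.1 kcal/mol barrier in electronic energy above the minimum at the reactant end of the path at M06-2X/def2-TZVP//B3LYP-D3(BJ)/def2-SVP in the gas phase. Across the whole step it gives a reaction energy of -35.9 kcal/mol in electronic energy between the minima at the two ends of the path at M06-2X/def2-TZVP//B3LYP-D3(BJ)/def2-SVP in the gas phase.

You can now go through the items one at a time. On the position of the saddle point: the blind forecast that the transition state would be central holds: the transition state is central. On the new carbon-carbon contact: the blind forecast of 1.95 Å for C5-C8 at the transition state came out 0.16 Å too long. On the bond to oxygen: the forecast of 1.65 Å for C8-O6 came out 0.04 Å too long, which counts as a hit. On the height of the climb: the blind forecast of 14.0 kcal/mol for the barrier in electronic energy above the minimum at the reactant end of the path at M06-2X/def2-TZVP//B3LYP-D3(BJ)/def2-SVP in the gas phase came out 7.1 kcal/mol too low.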